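The question is how high the barrier of the step `C[C:1]1=[CH:9][CH2:10][S:5](=O)(=O)[CH2:3][CH:7]=[C:4]1C(=O)C(F)(F)F>>C/[C:1]([CH:9]=[CH2:10])=[C:4](\C(=O)C(F)(F)F)[CH:7]=[CH2:3].O=[S:5]=O` stands, and what to allow for on a next step of its class.

Of bonds made and broken, the drawing has two, both broken: C10-S5 and C3-S5, the two ring bonds at S5. The step drawn here, read from left to right, is a cheletropic loss of sulfur dioxide from a 2,7-dihydrothiepine 1,1-dioxide to a hexa-1,3,5-triene whose middle double bond is cis along the chain. In the triene that forms, the chain runs cis through the middle double bond, so the two other groups on that bond, one of them a methyl group, stand cis to each other; whether the bond is labelled E or Z depends only on the priority ranks of its groups.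

The reactant is a seven-membered ring of S5, C3, C7, C4, C1, C9 and C10. S5 carries two oxygen atoms and has the methylene carbons C3 and C10 as its ring neighbours. C7 and C9 each bear one hydrogen; a double bond joins C7 to C4, and another joins C9 to C1. C1 bears a methyl group, C4 bears a trifluoroacetyl group, and a single bond links C1 to C4, so the ring holds a diene running from C9 to C7.

Loss of S5 with its two oxygen atoms gives sulfur dioxide and opens the ring to a chain. In that chain, C10-C9 rises to a double bond, C7-C3 rises to a double bond, and C1-C4 rises to a double bond, while C9-C1 drops to a single bond and C4-C7 drops to a single bond. C10 and C3 are now methylene ends, and C1 and C4 each bear a vinyl group, made up of C9 and C10 on C1 and of C7 and C3 on C4.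

Counted from the reactant at its lowest located minimum: electronic energies, gas phase, geometries from B3LYP-D3(BJ)/def2-SVP throughout. The barrier of this step: 22.5 kcal/mol at B3LYP-D3(BJ)/def2-SVP; 39.5 kcal/mol at ωB97M-V/def2-TZVP; the move, +17.0 kcal/mol. In its class, 109 steps computed alike, the same change comes to +16.9 kcal/mol in the median and to between +16.1 kcal/mol and +17.3 kcal/mol in eight of ten: this step lies inside that span. The barrier at ωB97M-V/def2-TZVP of a next step computed alike is estimated by its barrier at B3LYP-D3(BJ)/def2-SVP with the class's median added, give or take 0.8 kcal/mol: the sum lay that near in eight of ten or more of the steps counted. If nothing is added, this step's barrier at B3LYP-D3(BJ)/def2-SVP is 17.0 kcal/mol off the one at ωB97M-V/def2-TZVP; adding the median gives 39.4 kcal/mol and leaves 0.1 kcal/mol: within the allowance. This step belongs to the 109 steps counted.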